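The groups at the reacting atoms can be read off the drawing: `C[N+:3](C)([CH2:2][CH3:1])[CH-:4]C#N>>[CH2:1]=[CH2:2].C[N:3](C)[CH2:4]C#N`. As drawn, from left to right, this step is an alpha',beta elimination of a free ammonium ylide over five centres, the ylide carbon taking the beta hydrogen, giving an alkene and a tertiary amine. The reactant, `[CH3:1][CH2:2][N+:3](C)(C)[CH-:4]C#N`, is one neutral molecule with two formal charges. N3 carries the positive charge and bears two methyl groups and an ethyl group, joined through C2, whose methyl end is C1, the carbon that holds H1. C4, bonded to N3, carries the negative charge and bears the cyano group and one hydrogen. The product side has two molecules. The alkene `[CH2:1]=[CH2:2]` consists of C1 and C2 with their hydrogens, and the tertiary amine `C[N:3](C)[CH2:4]C#N` holds N3, C4, the two methyl groups and the cyano group, with no formal charge on any atom. New on the product side is H1-C4, which gives C4 a second hydrogen. Gone are H1-C1 and C2-N3. C1-C2 rises to a double bond. In this class one molecule becomes two; a single level serves throughout, B3LYP-D3(BJ)/def2-SVP in the gas phase, for geometries and harmonic frequencies too; for both reaction energies the reactant side's energy is taken off the product side's: a difference between the separate, relaxed molecules of the two sides. This step has an electronic reaction energy of -14.6 kcal/mol; with zero-point energy it stands at -18.5 kcal/mol: a correction of -3.9 kcal/mol. Zero-point energy is what vibrations hold even at absolute zero; one molecule ends as two, so some vibrations have turned into free motion, and the product side holds less zero-point energy. Across all classes, over 8,144 computed steps in which one molecule becomes two (none larger than 24 non-hydrogen atoms), the middle one of the corrections is -3.8 kcal/mol; four in five stay between -5.0 kcal/mol and -2.4 kcal/mol; a step of an unknown class can go by this: take 3.8 kcal/mol off its electronic reaction energy, give or take 1.4 kcal/mol. The 34 steps counted for this class have their median correction at -3.4 kcal/mol, and four in five of the corrections lie between -3.7 kcal/mol and -3.0 kcal/mol; the step told here stands under that range. The finer rule puts the reaction energy with zero-point energy of a further step of the class at its electronic reaction energy less 3.4 kcal/mol, margin 0.4 kcal/mol (how far that range reaches from its median); such a margin covers the correction alone and says nothing of how accurate either reaction energy is. This step by the coarser rule: -18.4 kcal/mol, against -18.5 kcal/mol from the calculation, a gap of 0.1 kcal/mol, inside that rule's margin of 1.4 kcal/mol. With the class's median instead, -14.6 kcal/mol less 3.4 kcal/mol makes -18.0 kcal/mol, 0.5 kcal/mol away from the computed -18.5 kcal/mol, outside the class's margin of 0.4 kcal/mol; on this step the rule by the count of molecules is the closer of the two.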